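`Fc1ccc([C+]([CH:1]=[CH2:3])[CH:6]=[CH2:9])cc1>>Fc1ccc(C2=[CH:6][CH2:9][CH2:3][CH+:1]2)cc1`

`CC(C)(C)[C+]([CH:1]=[CH2:3])[CH:6]=[CH2:9]>>CC(C)(C)C1=[CH:6][CH2:9][CH2:3][CH+:1]1`

As drawn, from left to right, either reaction is a 4 pi electrocyclic ring closure of a pentadienyl cation.

What stays the same in the 4-fluorophenyl member and the tert-butyl member is the five-carbon cation: a central cationic carbon carries two vinyl arms, one made of C1 and C3, the other of C6 and C9. C1 and C6 are attached to the central carbon, and C3 and C9 are the methylene ends. One new bond forms, C3-C9, and no bond breaks as drawn. C1-C3 drops to a single bond, and C6-C9 drops to a single bond. In the drawn product, C6 is joined by a double bond to the formerly central carbon, and the formal positive charge stands on C1. The one group that is changed is the substituent on the central carbon. In the 4-fluorophenyl member it is a benzene ring with fluorine opposite the point of attachment; in the tert-butyl member it is a quaternary carbon bearing three methyl groups. The central carbon is separated from C3 by C1 and from C9 by C6, which places the group away from the new bond. Each product is a five-membered carbon ring, a cyclopentenyl cation that still bears the group of its member.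

Which barrier is the lower is said only for gaps over 1.0 kcal/mol; either member's barrier starts from the reactant at its lowest located minimum; one set of geometries, from B3LYP-D3(BJ)/def2-SVP, serves both kinds of energy, and the harmonic frequencies come from there too; every barrier below is computed at B3LYP-D3(BJ)/def2-SVP in the gas phase; a zero-point-corrected energy holds the electronic energy and the zero-point energy of the harmonic vibrations.

In electronic energy one finds a barrier of 14.9 kcal/mol for the 4-fluorophenyl member and of 7.8 kcal/mol for the tert-butyl member; between the two lies a gap of 7.1 kcal/mol, the tert-butyl member being the lower.

The 4-fluorophenyl member's barrier stands at 14.2 kcal/mol and the tert-butyl member's at 7.3 kcal/mol in the zero-point-corrected energy; the gap is 6.9 kcal/mol, and the lower barrier is the tert-butyl member's.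

From electronic energy to the zero-point-corrected energy the 4-fluorophenyl member's barrier moves by -0.7 kcal/mol and the tert-butyl member's by -0.5 kcal/mol; the tert-butyl member's barrier less the 4-fluorophenyl member's makes a gap of -7.1 kcal/mol before the change and of -6.9 kcal/mol after, a move of 0.2 kcal/mol.

Across 72 counted pairs of 38 reactions in this class, a gap moves by 0.1 kcal/mol in the median where a barrier moves by 0.7 kcal/mol (sizes alone), and by 0.2 kcal/mol or less in eight pairs of ten; taken over the 61 pairs whose gap is called in electronic energy: the same order in the zero-point-corrected energy in 61, the other order in none, too close to call in none; this pair is one of those counted.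

As for a further pair of this class, the gap in the zero-point-corrected energy is estimated as the gap in electronic energy, plus or minus 0.2 kcal/mol in eight cases of ten; against a gap's 0.1 kcal/mol, a barrier's own median move is 0.7 kcal/mol: twice as much or more; the 0.2 kcal/mol comes from the spread of the gaps' moves and says nothing of the error of the harmonic treatment.

With 0.2 kcal/mol, the move of this pair's gap lies within the allowance of 0.2 kcal/mol; the tert-butyl member has the lower barrier in electronic energy and in the zero-point-corrected energy alike: the order holds.

How often such an estimate holds was counted on some computed cases of the class; for further cases it may hold less often.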